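In `C[O:5][CH:9](C)[CH3:4]` the carbon C9 carries four neighbours: the ether oxygen O5, which bears a methyl group of its own, the hydrogen H9, the methyl carbon C4 and one further methyl group. The products are `C[O+:5]=[C-:9]C` and methane, `[CH4:4]`. Reading the two sides against each other shows which bonds change. C9-H9 breaks and C9-C4 breaks, so both leaving atoms come off the same carbon, and C4-H9 forms between them. C9 is left with two neighbours, the oxygen and the remaining methyl group, and is drawn with a negative formal charge next to a positive one on O5; the bond O5-C9, single in the ether, rises to a double bond as drawn. At the saddle point C9, H9 and C4 form a three-membered ring, and O5-C9 lies outside that ring. The geometries along this path, the saddle point and the minima on both sides, were optimised at B3LYP-D3(BJ)/def2-SVP, and the other levels are single points on those geometries. How high is the barrier for expelling methane from one carbon atom, and how does the number differ from level to level? As to convention, what follows is electronic energy at B3LYP-D3(BJ)/def2-SVP in the gas phase wherever nothing else is named, with each barrier counted from the minimum at the reactant end of the path. For the geometry's own level the calculation finds a barrier in electronic energy above the minimum at the reactant end of the path at B3LYP-D3(BJ)/def2-SVP in the gas phase that comes to 81.9 kcal/mol. The products lie at a reaction energy of 60.0 kcal/mol in electronic energy between the minima at the two ends of the path at B3LYP-D3(BJ)/def2-SVP in the gas phase. The next level to consider yields a barrier in electronic energy above the minimum at the reactant end of the path at M06-2X/def2-TZVP//B3LYP-D3(BJ)/def2-SVP in the gas phase that comes to 87.3 kcal/mol, with a reaction energy of 59.7 kcal/mol in electronic energy between the minima at the two ends of the path at M06-2X/def2-TZVP//B3LYP-D3(BJ)/def2-SVP in the gas phase. Against the starting level, going from B3LYP-D3(BJ)/def2-SVP to M06-2X/def2-TZVP//B3LYP-D3(BJ)/def2-SVP, in electronic energy in the gas phase, raises the barrier, counted from the minimum at the reactant end of the path, by 5.4 kcal/mol. The remaining level returns a barrier in electronic energy above the minimum at the reactant end of the path at ωB97M-V/def2-TZVP//B3LYP-D3(BJ)/def2-SVP in the gas phase that comes to 86.5 kcal/mol, with a reaction energy of 57.4 kcal/mol in electronic energy between the minima at the two ends of the path at ωB97M-V/def2-TZVP//B3LYP-D3(BJ)/def2-SVP in the gas phase. Here, going from B3LYP-D3(BJ)/def2-SVP to ωB97M-V/def2-TZVP//B3LYP-D3(BJ)/def2-SVP, in electronic energy in the gas phase, raises the barrier, counted from the minimum at the reactant end of the path, by 4.5 kcal/mol.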